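Start with what is drawn. `C[C:8]1(C)[CH:6]=[C:3](c2ccncc2)[CH:7]=[CH:4][S:5]1` is a six-membered ring with one sulfur in it. S5 is bonded to C8, and C8 carries two methyl groups. The other neighbour of S5 is C4, which bears one hydrogen. The 4-pyridyl group sits on C3, with C6 between it and C8.

The reaction as drawn is `C[C:8]1(C)[CH:6]=[C:3](c2ccncc2)[CH:7]=[CH:4][S:5]1>>C[C:8](C)=[CH:6]/[C:3](c1ccncc1)=[CH:7]\[CH:4]=[S:5]`. The S5-C8 bond breaks and the ring opens to a chain. S5-C4 rises to a double bond, C8-C6 rises to a double bond, and C6-C3 drops to a single bond. C3-C7 rises to a double bond and C7-C4 drops to a single bond.

The second member is `C[C:8]1(C)[CH:6]=[C:3](c2cc(F)cc(F)c2)[CH:7]=[CH:4][S:5]1`. The one change is on C3, where a 3,5-difluorophenyl group stands in place of the 4-pyridyl group. C3 is neither end of the bond that breaks.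

The forecaster reasoned that any positive character building on C8 could spread through the C6-C3 double bond onto C3. The forecaster thought that a more electron-withdrawing aryl group on C3 should raise the barrier slightly. The forecaster expected the 3,5-difluorophenyl member to have the marginally lower barrier on that reading. The forecaster judged the aryl group to be remote from the breaking bond and twisted out of full conjugation. The forecaster judged the two groups to be close in overall electron demand. The forecaster concluded that the two barriers would lie very close together and be effectively the same.

The level here is ωB97M-V/def2-TZVP//B3LYP-D3(BJ)/def2-SVP in the gas phase and the kind of energy electronic energy, save where another is named; a barrier is measured from the reactant at its lowest located minimum. The blind forecast that the two barriers would come out about the same does not hold: the barrier in electronic energy above the reactant at its lowest located minimum at ωB97M-V/def2-TZVP//B3LYP-D3(BJ)/def2-SVP in the gas phase for the 4-pyridyl member, 31.9 kcal/mol, is higher than that for the 3,5-difluorophenyl member, 30.2 kcal/mol. On the size of the gap, the blind forecast of 0.5 kcal/mol for the gap between the two barriers in electronic energy above the reactant at its lowest located minimum at ωB97M-V/def2-TZVP//B3LYP-D3(BJ)/def2-SVP in the gas phase came out 1.2 kcal/mol too small. In the calculation, the barrier in electronic energy above the reactant at its lowest located minimum at ωB97M-V/def2-TZVP//B3LYP-D3(BJ)/def2-SVP in the gas phase of the 4-pyridyl member lies 1.7 kcal/mol above that of the 3,5-difluorophenyl member.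

Now the transition states of the two members. By bond order is meant the Wiberg bond order in the IAO basis, at B3LYP-D3(BJ)/def2-SVP. The bond to look at is S5-C8, the one that breaks in both members. S5-C8 at the transition state of the 3,5-difluorophenyl member, 2.63 Å, and that bond at the transition state of the 4-pyridyl member, 2.65 Å, are about the same. Along the path, the transition state is late in both members.

The step ends at the open chain, `CC(C)=C/C(=C\C=S)c1ccncc1` for the 4-pyridyl member and `CC(C)=C/C(=C\C=S)c1cc(F)cc(F)c1` for the 3,5-difluorophenyl member. The reaction energy in electronic energy between the reactant and the product, each at its lowest located minimum at ωB97M-V/def2-TZVP//B3LYP-D3(BJ)/def2-SVP in the gas phase for the 3,5-difluorophenyl member, 18.0 kcal/mol, is lower than that for the 4-pyridyl member, 21.8 kcal/mol. The geometries carry barriers of their own: the barrier in electronic energy above the reactant at its lowest located minimum at B3LYP-D3(BJ)/def2-SVP in the gas phase for the 3,5-difluorophenyl member, 21.6 kcal/mol, is lower than that for the 4-pyridyl member, 23.7 kcal/mol.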